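In `C[C:4](=[CH2:5])[CH:8]=[O:6]` a methyl group sits on C4, which stands between the methylene end C5 and the carbonyl carbon C8, and O6 is the oxygen on C8. In `c1coc([CH:3]=[CH2:9])c1` a furan ring sits on C3, and C9 is the methylene end bonded to C3. Drawn in full, the step is `C[C:4](=[CH2:5])[CH:8]=[O:6].c1coc([CH:3]=[CH2:9])c1>>C[C:4]1=[CH:8][O:6][CH2:9][C@@H:3](c2ccco2)[CH2:5]1`. As drawn, from left to right, this step is a hetero-Diels-Alder reaction of a heterodiene with an alkene.

Which bonds does the drawing ask for? C5-C3 forms and O6-C9 forms, and a six-membered ring closes in the product. C4-C8 rises to a double bond. C5-C4 drops to a single bond, C8-O6 drops to a single bond, and C3-C9 drops to a single bond. The methyl group stays on C4 and the furan ring stays on C3.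

On what structures do the energies rest? The saddle point and the minima on both sides were optimised at B3LYP-D3(BJ)/def2-SVP. At the saddle point the reacting atoms form a ring of six atoms, and the shape is endo. Every other level here is a single point on those structures. That leaves two open questions for each level: how high is the barrier, and what is the reaction energy?

What does the geometry's own level give? The setting, unless another is named: electronic energy, B3LYP-D3(BJ)/def2-SVP, the gas phase, with a barrier measured from the separated molecules. For the saddle point the calculation has a barrier of 21.1 kcal/mol at B3LYP-D3(BJ)/def2-SVP in the gas phase, in electronic energy, above the separated molecules. For the step as a whole it has a reaction energy of -25.3 kcal/mol at B3LYP-D3(BJ)/def2-SVP in the gas phase, in electronic energy, between the separate, relaxed molecules of the two sides.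

What comes from B3LYP-D3(BJ)/6-31G(d) on the structures already in hand? This single point yields a barrier of 20.2 kcal/mol at B3LYP-D3(BJ)/6-31G(d)//B3LYP-D3(BJ)/def2-SVP in the gas phase, in electronic energy, above the separated molecules. Beside it stands a reaction energy of -24.8 kcal/mol at B3LYP-D3(BJ)/6-31G(d)//B3LYP-D3(BJ)/def2-SVP in the gas phase, in electronic energy, between the separate, relaxed molecules of the two sides. With B3LYP-D3(BJ)/def2-SVP as the reference, B3LYP-D3(BJ)/6-31G(d)//B3LYP-D3(BJ)/def2-SVP moves the barrier, counted from the separated molecules, by no more than 0.9 kcal/mol, in electronic energy in the gas phase: the two values count as about the same.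

And B3LYP-D3(BJ)/def2-TZVP, with the basis set changed once again? Its single point comes to a barrier of 24.9 kcal/mol at B3LYP-D3(BJ)/def2-TZVP//B3LYP-D3(BJ)/def2-SVP in the gas phase, in electronic energy, above the separated molecules. The step as a whole carries a reaction energy of -17.6 kcal/mol at B3LYP-D3(BJ)/def2-TZVP//B3LYP-D3(BJ)/def2-SVP in the gas phase, in electronic energy, between the separate, relaxed molecules of the two sides. With B3LYP-D3(BJ)/def2-SVP as the reference, B3LYP-D3(BJ)/def2-TZVP//B3LYP-D3(BJ)/def2-SVP gives a barrier, counted from the separated molecules, that is 3.8 kcal/mol higher, in electronic energy in the gas phase.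

Next in line is M06-2X/6-31G(d), on the same saddle point and minima. What does it give? The saddle point here carries a barrier of 23.2 kcal/mol at M06-2X/6-31G(d)//B3LYP-D3(BJ)/def2-SVP in the gas phase, in electronic energy, above the separated molecules. For the step the single points yield a reaction energy of -31.9 kcal/mol at M06-2X/6-31G(d)//B3LYP-D3(BJ)/def2-SVP in the gas phase, in electronic energy, between the separate, relaxed molecules of the two sides. With B3LYP-D3(BJ)/def2-SVP as the reference, M06-2X/6-31G(d)//B3LYP-D3(BJ)/def2-SVP gives a barrier, counted from the separated molecules, that is 2.1 kcal/mol higher, in electronic energy in the gas phase.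

What does M06-2X/def2-TZVP give for the two quantities? The saddle point now stands at a barrier of 26.7 kcal/mol at M06-2X/def2-TZVP//B3LYP-D3(BJ)/def2-SVP in the gas phase, in electronic energy, above the separated molecules. Its partner for the step is a reaction energy of -26.2 kcal/mol at M06-2X/def2-TZVP//B3LYP-D3(BJ)/def2-SVP in the gas phase, in electronic energy, between the separate, relaxed molecules of the two sides. With B3LYP-D3(BJ)/def2-SVP as the reference, M06-2X/def2-TZVP//B3LYP-D3(BJ)/def2-SVP gives a barrier, counted from the separated molecules, that is 5.6 kcal/mol higher, in electronic energy in the gas phase.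

One level remains, ωB97M-V/def2-TZVP. What are its two values? The saddle point has a barrier of 27.1 kcal/mol at ωB97M-V/def2-TZVP//B3LYP-D3(BJ)/def2-SVP in the gas phase, in electronic energy, above the separated molecules. The step has a reaction energy of -26.0 kcal/mol at ωB97M-V/def2-TZVP//B3LYP-D3(BJ)/def2-SVP in the gas phase, in electronic energy, between the separate, relaxed molecules of the two sides. With B3LYP-D3(BJ)/def2-SVP as the reference, ωB97M-V/def2-TZVP//B3LYP-D3(BJ)/def2-SVP gives a barrier, counted from the separated molecules, that is 6.0 kcal/mol higher, in electronic energy in the gas phase.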